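`C/[C:6](=[N:5]/[CH2:7][C:3](=O)O)[NH2:1]` is the starting structure of the first reaction, and `OCCC1C[O:8][CH2:4]1` is the starting structure of the second.

The molecule of the first reaction is an open chain, an amidine with an acid group at its end. Its centre is C6, which carries a methyl group, the amino nitrogen N1 and a double bond to N5. N5 is joined on its other side to the methylene carbon C7, and C7 carries C3, the carbon of a carboxylic acid group. Read from one end to the other, the named atoms run N1, C6, N5, C7, C3. The amino nitrogen and the acid carbon stand at the two ends of that row.

The molecule of the second reaction is an oxetane: a ring of four atoms, three carbons and one oxygen, with a side chain of two methylene groups that ends in a hydroxyl group. The ring oxygen is O8. C4 is one of its two neighbours in the ring, a methylene carbon that holds H4a and H4b. The other ring neighbour of C4 is the carbon that bears the side chain.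

`C/[C:6](=[N:5]/[CH2:7][C:3](=O)O)[NH2:1]>>C[C-:6]=[N+:5]=[CH2:7].O=[C:3](O)[NH2:1]` shows what becomes of the chain. C6-N1 breaks, and the amino group leaves the carbon that held it. C7-C3 breaks, and the acid group leaves the methylene carbon. C3-N1 forms, and the two departing groups are joined to each other. Their union is carbamic acid, `NC(=O)O`, an amino group and a hydroxyl group on one carbonyl carbon. What stays is a chain of three named atoms with the methyl group still on C6: `C[C-:6]=[N+:5]=[CH2:7]`. C7-N5 rises to a double bond. N5 keeps its drawn double bond to C6 and is drawn with a positive formal charge, C6 with a negative one. At the saddle point the reacting atoms form a ring of five atoms.

`OCCC1C[O:8][CH2:4]1>>[H][H].OCC[C@@H]1C[O+:8]=[C-:4]1` shows what becomes of the ring. C4-H4b breaks and C4-H4a breaks, both at one carbon. H4b-H4a forms, and the two hydrogens leave as a hydrogen molecule, `[H][H]`. C4-O8 rises to a double bond. In `OCC[C@@H]1C[O+:8]=[C-:4]1` the ring is still closed and the side chain is untouched. C4 holds no hydrogen now and is drawn with a negative formal charge, O8 with a positive one. Three of the four named atoms form a ring at the saddle point, and one changing bond lies outside it.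

Read off the drawings, the two reactions are alike in several points. In each, two bonds break and one forms. Each sets free a neutral molecule, carbamic acid in the first reaction and a hydrogen molecule in the second. Each leaves a partner drawn with a negative carbon next to a positive heteroatom, the two joined by a double bond. Each starting molecule holds a hydroxyl group that takes no part in the changes.

They differ in much else. The first reaction moves heavy atoms: carbon parts from carbon, carbon parts from nitrogen, and carbon joins nitrogen. The second reaction takes two hydrogens from a single carbon and leaves the skeleton of carbon and oxygen connected. One starts from an open chain with nitrogen in it, the other from a ring with oxygen.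

The bonds to hydrogen can be counted off the drawings. The amidine has three in the methyl group, two in the amino group, two in the methylene group and one in the acid group, eight in all, and every one of them is there again in the products. The oxetane has one in the hydroxyl group, four in the side chain's methylene groups, one on the ring carbon that bears the chain and four in the two ring methylene groups, ten in all. Two of these are gone in the ring product.

Set side by side by what the drawings show, one or more of the bonds that form or break in the second reaction end at a hydrogen atom, in the first reaction none does; both start from one molecule and end as more than one.

All barriers here stand at ωB97M-V/def2-TZVP on geometries from B3LYP-D3(BJ)/def2-SVP in the gas phase; each barrier is counted from the minimum at the reactant end of the path. Temperature 298.15 K; zero-point and thermal terms from a frequency calculation at B3LYP-D3(BJ)/def2-SVP.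

The barrier of the first reaction, kind by kind, in kcal/mol: 87.0 (electronic energy), 84.1 (with zero-point energy), 84.0 (enthalpy), 84.4 (free energy, harmonic, 1 atm), 84.5 (free energy, low modes after Grimme, 1 M). The second reaction's barrier in kcal/mol: electronic energy 89.5; with zero-point energy 83.0; enthalpy 83.0; free energy (harmonic, 1 atm) 83.2; free energy (low modes after Grimme, 1 M) 83.1.

From 1 atm to 1 M neither free-energy barrier moves: in each reaction one species becomes one saddle point. What is left of the last step once the standard state is set aside, +0.1 in the first reaction and -0.1 kcal/mol in the second, is the low modes' treatment after Grimme.

Between the amidine that splits off carbamic acid and the oxetane that gives up a hydrogen molecule, the calculation finds that the second reaction's barrier is the higher by 2.5 kcal/mol in electronic energy and the lower by 1.4 kcal/mol in free energy (low modes after Grimme, 1 M): the two have changed places.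

For the oxetane that parts with two hydrogens and the amidine that hands its carboxyl group to nitrogen, adding zero-point energy moves the second reaction's barrier by -6.5 and the first reaction's by -2.9 kcal/mol: the second reaction's step is the lower by 3.6 kcal/mol. Where the bonds to hydrogen are counted off the drawings, above 2,500 cm-1 the first reaction has eight modes in the reactant and eight at the saddle point, the second ten and eight; in both the first count equals the number of bonds to hydrogen atoms. C4-H4b and C4-H4a break on the way to the hydrogen molecule, and of the two zero-point steps the modes above 2,500 cm-1 give +0.5 in the first reaction and -8.5 kcal/mol in the second, 9.0 kcal/mol apart, the lower in the second reaction; all other modes together give -3.4 in the first and +2.0 kcal/mol in the second. In pairs of a reaction that involves hydrogen with one of heavy atoms alone, the zero-point step is the lower where a hydrogen is among the atoms whose bonds form or break, as in 78 of 100 pairs of this kind. The modes above 2,500 cm-1 are the stretches of the bonds to hydrogen; in the second reaction the two bonds to hydrogen that break have no such stretch at the saddle point, and these stretches' zero-point energy comes off the barrier.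

The amidine's reaction has computed relatives: among the 206 reactions from one molecule with no hydrogen among the atoms whose bonds form or break, whose changing bonds close a ring of five, the zero-point step has a median of -2.5 and its first and last tenth at -4.4 and -0.4 kcal/mol: the first reaction's, -2.9 kcal/mol, lies between these two tenths. Relatives of the oxetane's reaction have been computed too: among the 184 reactions from one molecule, where two hydrogens leave carbon as a hydrogen molecule, the zero-point step has a median of -6.3 and its first and last tenth at -7.2 and -5.0 kcal/mol: the second reaction's, -6.5 kcal/mol, lies between these two tenths.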